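Note to self, for rereading later: go through the drawing properly and only then turn to the numbers.

Here is the step: `c1csc([C:6]#[N+:5][O-:3])c1.CO[C:4]#[CH:7]>>CO[c:4]1[c:6](-c2cccs2)[n:5][o:3][cH:7]1`. On the left partner, `[O-:3][N+:5]#[C:6]c1cccs1`, C6 carries a thiophene ring, joined through the ring carbon next to sulfur. C6 has a triple bond to N5. N5 holds the formal plus charge, and O3, bonded to N5, holds the formal minus charge. On the right partner, `[CH:7]#[C:4]OC`, C4 carries the methoxy group through its oxygen, and C7 carries one hydrogen. C4 and C7 share the triple bond, with a different neighbour on each end.

Now compare the two sides of the arrow. C6 ends up joined to C4, and O3 ends up joined to C7. C6-C4 and O3-C7 are the two bonds that form. The thiophene ring and the methoxy group stand on neighbouring ring carbons in `CO[c:4]1[cH:7][o:3][n:5][c:6]1-c1cccs1`, C7 keeps its hydrogen, and N5 and O3 stay bonded to each other. The ring in that drawn molecule has five atoms. C6-N5 and C4-C7, triple on the left, are ring bonds on the right.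

The step drawn here, read from left to right, is a 1,3-dipolar cycloaddition of a nitrile oxide to an alkyne.

The atom pairs to watch along the path are C6 with C4 and O3 with C7. Conventions for everything below: here the level is B3LYP-D3(BJ)/def2-SVP in the gas phase, energies are told in electronic energy and a barrier is measured from the complex of the two partners, save where something else is named. Also, by bond order is meant the Wiberg bond order in the IAO basis, by charge the IAO charge.

Take C6-C4 and O3-C7: once 4% of the stretch of the path in which the bonds change lies behind, the electronic energy at B3LYP-D3(BJ)/def2-SVP in the gas phase has come to 14.4 kcal/mol above the complex of the two partners; C6-C4 measures 2.48 Å (bond order 0.08), O3-C7 measures 2.51 Å (0.07).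

Where does the transition state lie? The transition state lies at 24% of the stretch of the path in which the bonds change.

How high does it stand? The climb comes out as an 18.3 kcal/mol barrier at B3LYP-D3(BJ)/def2-SVP in the gas phase, in electronic energy, above the complex of the two partners, next to a 20.9 kcal/mol barrier at ωB97M-V/def2-TZVP//B3LYP-D3(BJ)/def2-SVP in the gas phase, in electronic energy, above the complex of the two partners.

How far have the two forming bonds come at that saddle point? At the transition state the two forming bonds stand, on average, at 20% of their change in bond order; under 40% counts as early and over 60% as late, so it is early; the per cent of the stretch measures something else, the place on the way. Along the path the bonds change in one stage.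

Then C6-C4 and O3-C7 once more: once 50% of the stretch of the path in which the bonds change lies behind, the electronic energy at B3LYP-D3(BJ)/def2-SVP in the gas phase has come to 4.5 kcal/mol above the complex of the two partners; C6-C4 measures 1.87 Å (bond order 0.68), O3-C7 measures 2.10 Å (0.54). At 50% of that stretch the path is not yet at its end: the energy there lies 81.6 kcal/mol above the minimum at the product end of the path. The calculation finds a -77.1 kcal/mol reaction energy at B3LYP-D3(BJ)/def2-SVP in the gas phase, in electronic energy, between the minima at the two ends of the path.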